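A: Start with what is drawn. The reactant is `CC#CCCC`, with labels `C[C:4]#[C:3][CH2:2][CH2:7][CH3:9]`. A methyl group sits on the alkyne carbon C4. Its partner C3 carries the methylene C2, then comes the methylene C7, and the chain ends in the methyl carbon C9, which holds H9.

B: And the products?

A: `[CH2:9]=[CH2:7]` from C9 and C7, and `[CH2:2]=[C:3]=[CH:4]C`, in which C4 now bears the former H9. C4-H9 forms. C9-H9 breaks. C7-C2 breaks.

B: What about the bonds in between?

A: C9-C7 rises to a double bond. C2-C3 rises to a double bond as well. C3-C4 was triple and is drawn double in the product. Count the reacting atoms round: H9, C9, C7, C2, C3, C4, a ring of six.

B: What would one expect from that alone?

A: The forecaster reasoned that a cyclic shift through six atoms would run without any intermediate. It reasoned that two strong single bonds would have to be weakened for a limited return in pi bonding, so it expected a barrier at the top of the range for such fragmentations. The forecaster thought the hydrogen acceptor would be a poor one, and that the cumulated product would give back little. It expected the transition state to resemble the products. On timing, the forecaster held that the hydrogen transfer would be easier to reorganise than the carbon skeleton, so C4-H9 should change before C7-C2.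

B: Then walk the path. What are the conventions?

A: For the energies, barriers are counted from the minimum at the reactant end of the path; unless something else is named they are given in electronic energy, in the gas phase, at B3LYP-D3(BJ)/def2-SVP. For the bonds, the bond orders are of Wiberg's kind, in the IAO basis and the charges are IAO charges.

B: Where do H9 and the C7-C2 link stand near the start of the stretch?

A: The calculation gives a point there: at 4% of the stretch of the path in which the bonds change the electronic energy at B3LYP-D3(BJ)/def2-SVP in the gas phase is 23.9 kcal/mol above the minimum at the reactant end of the path, with C4-H9 at 1.91 Å (bond order 0.04), C9-H9 at 1.10 Å (0.91), C7-C2 at 1.73 Å (0.92).

B: Next I would look for the top. Where does it lie?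

A: In the calculation, the transition state lies at 43% of the stretch of the path in which the bonds change. On its position, the blind forecast that the transition state would be late does not hold: judged by how far the bond changes have come, the transition state is central.

B: How high is it?

A: The calculation gives a barrier of 56.9 kcal/mol in electronic energy above the minimum at the reactant end of the path at B3LYP-D3(BJ)/def2-SVP in the gas phase. Single points on the same geometry give a barrier of 63.3 kcal/mol in electronic energy above the minimum at the reactant end of the path at ωB97M-V/def2-TZVP//B3LYP-D3(BJ)/def2-SVP in the gas phase.

B: And the estimate made from the structures?

A: Held against the path's own number, the blind forecast of 65.0 kcal/mol for the barrier in electronic energy above the minimum at the reactant end of the path at B3LYP-D3(BJ)/def2-SVP in the gas phase came out 8.1 kcal/mol too high.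

B: Now the sequence. How do the hydrogen's new bond and the carbon-carbon cleavage compare at the top?

A: According to the bond orders, at the transition state, C4-H9 and C7-C2 are about equally far along. Along the path, C4-H9 reaches half of its change at 41% of the stretch of the path in which the bonds change, and C7-C2 reaches half of its change at 41% of that stretch.

B: What becomes of the guess on timing?

A: On the sequence, the blind forecast that C4-H9 would change before C7-C2 along the path stays open: the calculation does not settle it.

B: Is there any pause on the way across?

A: On the course of the path, the forecast that the path would run in one stage holds: along the path the bonds change in one stage.

B: Finish at the product end. Where is H9, and how distant are C7 and C2?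

A: There the calculation shows the two fragments: at 98% of the stretch of the path in which the bonds change the electronic energy at B3LYP-D3(BJ)/def2-SVP in the gas phase is 38.5 kcal/mol above the minimum at the reactant end of the path, with C4-H9 at 1.11 Å (bond order 0.85), C9-H9 at 2.00 Å (0.05), C7-C2 at 2.75 Å (0.04).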